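I start with what is drawn. `O=[C:9]1[CH2:7][CH:5]=[CH:6][C@@H:4](c2ccccc2Cl)[O:8]1` is a ring of six atoms: O8, C9, C7, C5, C6 and C4. C9 carries a carbonyl oxygen outside the ring and is bonded to O8 and to C7. C7 is a methylene group. C5 and C6 share the ring's double bond. C4 carries one hydrogen and an ortho-chlorophenyl group, and it closes the ring through O8. So the double bond stands between the two atoms C7 and C4.

Now the bonds. Two bonds break: C7-C9 and C4-O8. That frees C9 with both its oxygens, and `O=[C:9]=[O:8]` leaves. O8-C9 rises to a double bond. In the open chain `[CH2:7]=[CH:5]/[CH:6]=[CH:4]\c1ccccc1Cl`, C6-C4 rises to a double bond, C7-C5 rises to a double bond, and C5-C6 drops to a single bond. I have the whole change in front of me now. All of it runs around one ring.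

What should that look like along a path? From these structures one would expect a single cyclic transition state and one barrier, with no intermediate on the way. The forecaster reasoned that C4-O8 should run ahead of C7-C9. It thought the aryl ring and the neighbouring double bond would delocalise whatever builds up on C4. The forecaster judged that C7 would have nothing comparable to help it. The forecaster argued that the strong driving force and the ordinary sigma bonds being broken should place the transition state roughly midway. The forecaster assumed that the aryl group on C4 would lower the barrier somewhat, and it guessed a height from that.

Now I follow the path itself, and I fix my terms. Barriers are counted from the minimum at the reactant end of the path; unless something else is named they are given in electronic energy, in the gas phase, at B3LYP-D3(BJ)/def2-SVP. Also, the bond orders are of Wiberg's kind, in the IAO basis.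

I go straight to the top of the climb and ask where it lies. The transition state lies at 56% of the stretch of the path in which the bonds change. For the position of the saddle point, the blind forecast that the transition state would be central holds: judged by how far the bond changes have come, the transition state is central.

There I look at the two bonds that break. At 56% of the stretch of the path in which the bonds change the electronic energy at B3LYP-D3(BJ)/def2-SVP in the gas phase is 41.1 kcal/mol above the minimum at the reactant end of the path, with C7-C9 at 1.75 Å (bond order 0.64), C4-O8 at 2.25 Å (0.24).

Next I want the height of the step. The calculation gives a barrier of 41.1 kcal/mol in electronic energy above the minimum at the reactant end of the path at B3LYP-D3(BJ)/def2-SVP in the gas phase. Beside it stands a barrier of 48.7 kcal/mol in electronic energy above the minimum at the reactant end of the path at ωB97M-V/def2-TZVP//B3LYP-D3(BJ)/def2-SVP in the gas phase.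

Now the height against the forecast: the blind forecast of 36.0 kcal/mol for the barrier in electronic energy above the minimum at the reactant end of the path at B3LYP-D3(BJ)/def2-SVP in the gas phase was 5.1 kcal/mol too low.

I move on towards the product end and keep my eye on the same two bonds. At 98% of the stretch of the path in which the bonds change the electronic energy at B3LYP-D3(BJ)/def2-SVP in the gas phase is 19.3 kcal/mol above the minimum at the reactant end of the path, with C7-C9 at 2.33 Å (bond order 0.09), C4-O8 at 2.53 Å (0.02).

Do the two breaking bonds change at once or one after the other? I compare them along the stretch. C4-O8 is half changed at 41% of the stretch of the path in which the bonds change, and C7-C9 is half changed at 65% of that stretch.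

The blind forecast that C4-O8 would change before C7-C9 along the path holds: along the path C7-C9 lags behind C4-O8.

One question remains, and it concerns the shape of the whole path. The forecast that the path would run in one stage holds: along the path the bonds change in one stage.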